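Let us start with what is drawn on the board, `CC[C:9](C)=[N+:4]=[N-:7].C/[CH:6]=[CH:5]\OC(F)(F)F>>CC[C@:9]1(C)[N:4]=[N:7][C@@H:6](C)[C@H:5]1OC(F)(F)F`, and read off what sits on each reacting atom. In the diazo compound `CC[C:9](C)=[N+:4]=[N-:7]`, C9 carries a methyl group and an ethyl group and is joined to N4. N4 bears the formal positive charge, and the terminal N7 bears the formal negative charge. In the alkene `C/[CH:6]=[CH:5]\OC(F)(F)F`, C6 carries a methyl group and one hydrogen. Its partner C5 carries one hydrogen and an oxygen, and that oxygen holds a trifluoromethyl group.

The step drawn here, read from left to right, is a 1,3-dipolar cycloaddition of a diazo compound to an alkene.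

Now we follow the atoms across the arrow. C9-C5 forms and N7-C6 forms, so two new bonds link the molecules. C9-N4 drops to a single bond, and C5-C6 drops to a single bond. N4-N7 is drawn double on both sides. The product is a ring of five atoms: C9, N4, N7, C6 and C5. Its drawing defines the configuration at C9, C6 and C5.

At the saddle point the reacting atoms form a ring of five atoms. That saddle point and the minima on both sides are optimised at B3LYP-D3(BJ)/def2-SVP, and each further level is a single point on those structures. What does each further level do to the barrier, and by how much? What is the barrier itself at each level? And what reaction energy belongs to each?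

To fix our terms for the board, here the level is B3LYP-D3(BJ)/def2-SVP in the gas phase, energies are told in electronic energy and a barrier is measured from the separated molecules, save where something else is named.

We begin on the same basis set: in electronic energy in the gas phase, the change from B3LYP-D3(BJ)/def2-SVP to B3LYP/def2-SVP//B3LYP-D3(BJ)/def2-SVP raises the barrier, counted from the separated molecules, by 9.0 kcal/mol. Then we change the basis set and keep the rest of the name: in electronic energy in the gas phase, the change from B3LYP-D3(BJ)/def2-SVP to B3LYP-D3(BJ)/def2-TZVP//B3LYP-D3(BJ)/def2-SVP raises the barrier, counted from the separated molecules, by 3.3 kcal/mol. Next on our list comes a new name on both counts: in electronic energy in the gas phase, the change from B3LYP-D3(BJ)/def2-SVP to M06-2X/6-31G(d)//B3LYP-D3(BJ)/def2-SVP raises the barrier, counted from the separated molecules, by 1.4 kcal/mol. We return to the original basis set with another functional: in electronic energy in the gas phase, the change from B3LYP-D3(BJ)/def2-SVP to PBE0-D3(BJ)/def2-SVP//B3LYP-D3(BJ)/def2-SVP moves the barrier, counted from the separated molecules, by 0.2 kcal/mol: the two values count as about the same. The final entry on our list again carries a new name on both counts: in electronic energy in the gas phase, the change from B3LYP-D3(BJ)/def2-SVP to ωB97X-D/def2-TZVP//B3LYP-D3(BJ)/def2-SVP raises the barrier, counted from the separated molecules, by 6.1 kcal/mol.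

That covers the shifts, and we can now write the barriers themselves in the same order. Starting with the level of the geometry, keeping the structures of the saddle point and of the minima on both sides as B3LYP-D3(BJ)/def2-SVP gave them, the barrier in electronic energy above the separated molecules in the gas phase is 9.6 kcal/mol at B3LYP-D3(BJ)/def2-SVP, 18.6 kcal/mol at B3LYP/def2-SVP, 12.9 kcal/mol at B3LYP-D3(BJ)/def2-TZVP, 11.0 kcal/mol at M06-2X/6-31G(d), 9.4 kcal/mol at PBE0-D3(BJ)/def2-SVP and 15.7 kcal/mol at ωB97X-D/def2-TZVP.

Now the reaction energies, again in that order. For the level of the geometry we write down a reaction energy of -36.8 kcal/mol in electronic energy between the separate, relaxed molecules of the two sides at B3LYP-D3(BJ)/def2-SVP in the gas phase. Beside it goes a reaction energy of -27.3 kcal/mol in electronic energy between the separate, relaxed molecules of the two sides at B3LYP/def2-SVP//B3LYP-D3(BJ)/def2-SVP in the gas phase. The third entry is a reaction energy of -31.4 kcal/mol in electronic energy between the separate, relaxed molecules of the two sides at B3LYP-D3(BJ)/def2-TZVP//B3LYP-D3(BJ)/def2-SVP in the gas phase. The fourth entry is a reaction energy of -46.5 kcal/mol in electronic energy between the separate, relaxed molecules of the two sides at M06-2X/6-31G(d)//B3LYP-D3(BJ)/def2-SVP in the gas phase. The calculation then adds a reaction energy of -44.1 kcal/mol in electronic energy between the separate, relaxed molecules of the two sides at PBE0-D3(BJ)/def2-SVP//B3LYP-D3(BJ)/def2-SVP in the gas phase. The column closes with a reaction energy of -39.8 kcal/mol in electronic energy between the separate, relaxed molecules of the two sides at ωB97X-D/def2-TZVP//B3LYP-D3(BJ)/def2-SVP in the gas phase.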